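Three bonds have to change in `C[N+:1](C)(C)[N-:9][C:4](=[O:8])[c:6]1c(F)c(F)c(F)c(F)c1F>>C[N:1](C)C.Fc1c(F)c(F)[c:6]([N:9]=[C:4]=[O:8])c(F)c1F`: C6-N9 forms, C6-C4 breaks and N9-N1 breaks. As drawn, from left to right, this step is a Curtius-type rearrangement of an N-acyl aminimide, the carbon group passing from the acyl carbon to nitrogen as the tertiary amine leaves. Take nothing on trust beyond the drawing, and read the drawing atom by atom. N1 carries three methyl groups and a formal positive charge. N9 carries a formal negative charge and stands between N1 and the carbonyl carbon C4. C4 holds O8 and the ring carbon C6. The ring bears five fluorine atoms. On the right of the arrow stand the neutral amine `C[N:1](C)C` and the ring compound `[O:8]=[C:4]=[N:9][c:6]1c(F)c(F)c(F)c(F)c1F`. In the second of these, C6 holds N9 and C4-N9 rises to a double bond. C4-O8 stands double on both sides of the arrow. So N9 has to give up N1, and C6 has to trade C4 for N9. Nothing in the drawing tells how these exchanges are timed, and nothing in it gives a height. Numbers are needed for that.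

Energies are given in electronic energy at B3LYP-D3(BJ)/def2-SVP in the gas phase, unless something else is named, and a barrier is counted from the minimum at the reactant end of the path. By bond order is meant the Wiberg bond order in the IAO basis, by charge the IAO charge.

How long are C6-N9, C6-C4 and N9-N1 at the outset? 3% into the stretch of the path in which the bonds change, the electronic energy at B3LYP-D3(BJ)/def2-SVP in the gas phase stands at 11.0 kcal/mol above the minimum at the reactant end of the path; C6-N9 is 2.24 Å long (bond order 0.04), C6-C4 is 1.56 Å long (0.87), N9-N1 is 1.64 Å long (0.83). Where does the transition state lie? The transition state comes at 42% of the stretch of the path in which the bonds change. And by bond order, how far have the three bonds come there? The three forming and breaking bonds have made 49% of their change in bond order at the transition state, on average: by that measure (under 40% early, over 60% late) it is central; where it lies on the way, in per cent of the stretch, is another measure. Look again at C6, N9 and N1 at that point, and at C4 beside them. 42% into the stretch of the path in which the bonds change, the electronic energy at B3LYP-D3(BJ)/def2-SVP in the gas phase stands at 32.2 kcal/mol above the minimum at the reactant end of the path; C6-N9 is 1.83 Å long (bond order 0.43), C6-C4 is 1.66 Å long (0.58), N9-N1 is 2.16 Å long (0.27). The point at 42% of that stretch is not the path's end: its energy stands 60.4 kcal/mol above the minimum at the product end of the path. The step comes out with a -28.2 kcal/mol reaction energy in electronic energy between the minima at the two ends of the path at B3LYP-D3(BJ)/def2-SVP in the gas phase.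

How high is the climb from the reactant end? The calculation gives a barrier of 32.2 kcal/mol in electronic energy above the minimum at the reactant end of the path at B3LYP-D3(BJ)/def2-SVP in the gas phase. Beside it stands a barrier of 37.9 kcal/mol in electronic energy above the minimum at the reactant end of the path at ωB97M-V/def2-TZVP//B3LYP-D3(BJ)/def2-SVP in the gas phase. The path has a single stage.

Is N9-N1 further along at the transition state than the two bonds at C6? At the transition state, N9-N1 is further along than C6-N9, and at the transition state, N9-N1 is further along than C6-C4. Where along the stretch does N9-N1 reach the middle of its change? N9-N1 reaches half of its change at 30% of the stretch of the path in which the bonds change. And do the bonds change together or one after the other? Along the path N9-N1 changes before C6-N9, and along the path C6-C4 lags behind N9-N1.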